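`C=CC[N:5]=[N+:2]=[N-:9].Fc1cc(F)cc(C[C:3]#[CH:6])c1`

N5-C6 and N9-C3 are the two bonds to be made in `C=CC[N:5]=[N+:2]=[N-:9].Fc1cc(F)cc(C[C:3]#[CH:6])c1>>C=CC[n:5]1[n:2][n:9][c:3](Cc2cc(F)cc(F)c2)[cH:6]1`. No bond is drawn as breaking. On the left stand two molecules. In the azide `C=CC[N:5]=[N+:2]=[N-:9]`, N5 carries the allyl group, N2 is the central nitrogen with the formal positive charge, and N9 is the terminal nitrogen with the formal negative charge. In the alkyne `[CH:6]#[C:3]Cc1cc(F)cc(F)c1`, C3 carries the methylene link to the difluorophenyl ring, and C6 is the terminal carbon with its hydrogen. On the right, N5, N2, N9, C3 and C6 make up a ring of five atoms, with the allyl group on N5 and the difluorobenzyl group on C3. N5-N2 and N2-N9 link the three nitrogens in a row on both sides, and C6-C3 joins the two alkyne carbons on both sides, so each of them stands inside the new ring. The allyl double bond stands unchanged on the right. As drawn, from left to right, this step is a 1,3-dipolar cycloaddition of an azide to an alkyne.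

Every number on the way along the path rests on two conventions. The setting, unless another is named: electronic energy, B3LYP-D3(BJ)/def2-SVP, the gas phase, with a barrier measured from the complex of the two partners. Also, charges are IAO charges and bond orders are Wiberg bond orders in the IAO basis.

The atoms to watch on the way up are N5 and C6, and N9 and C3. The point at 24% of the stretch of the path in which the bonds change has an electronic energy at B3LYP-D3(BJ)/def2-SVP in the gas phase of 20.8 kcal/mol above the complex of the two partners, with 2.23 Å for N5-C6 (bond order 0.22), 2.27 Å for N9-C3 (0.22).

Where on the path does the transition state stand? The transition state lies at 30% of the stretch of the path in which the bonds change.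

How high is that transition state? The climb comes out as a 21.3 kcal/mol barrier in electronic energy above the complex of the two partners at B3LYP-D3(BJ)/def2-SVP in the gas phase, and beside it stands a 24.2 kcal/mol barrier in electronic energy above the complex of the two partners at ωB97M-V/def2-TZVP//B3LYP-D3(BJ)/def2-SVP in the gas phase.

How far have the changing bonds come at that transition state? Judged by how far the bond changes have come at the transition state, 22% on average (under 40% early, over 60% late), the transition state is early; the per cent of the stretch says where it lies on the way, which is another measure.

N5 is one end of the azide chain and N9 the other, and C6 and C3 are the two ends of the alkyne, so each end of the azide needs its own partner. N5 bonds to C6, the carbon with the hydrogen, and N9 bonds to C3, the carbon with the methylene group.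

Is one of these two new bonds further along at the transition state? N5-C6 and N9-C3 are about equally far along at the transition state.

And along the whole path, do N5-C6 and N9-C3 change together or one after the other? Along the path N5-C6 and N9-C3 change together. N5-C6 reaches half of its change at 54% of the stretch of the path in which the bonds change, and N9-C3 reaches half of its change at 55% of that stretch. The path has a single stage.

Now the same atoms again, N5 with C6 and N9 with C3. The point at 100% of the stretch of the path in which the bonds change has an electronic energy at B3LYP-D3(BJ)/def2-SVP in the gas phase of 54.7 kcal/mol below the complex of the two partners, with 1.43 Å for N5-C6 (bond order 1.20), 1.39 Å for N9-C3 (1.26).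

At 100% of that stretch the path is not yet at its end: the energy there lies 13.5 kcal/mol above the minimum at the product end of the path. The calculation finds a reaction energy that comes to -68.2 kcal/mol in electronic energy between the minima at the two ends of the path at B3LYP-D3(BJ)/def2-SVP in the gas phase.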